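Let us begin with what the forecaster could see and what it could not: it could see the structures, the bonds that change and the question, and it could see no number from the calculation. We draw the same thing on our board: `C/[CH:8]=[CH:4]/C1CCC1.C[C:5](=[O:3])[O:9][OH:2]>>C[C@@H:8]1[C@@H:4](C2CCC2)[O:2]1.C[C:5]([OH:3])=[O:9]`. The step drawn here, read from left to right, is an epoxidation of an alkene by a peracid (the Prilezhaev reaction). Partner A is `C/[CH:8]=[CH:4]/C1CCC1`, which bears C4 and C8, and partner B is `C[C:5](=[O:3])[O:9][OH:2]`, which bears O2, O3, C5, H2 and O9.

Let us read the drawing slowly. In partner A, C4 and C8 are the two carbons of the double bond; a methyl group sits on C8, and a cyclobutyl ring of four carbons sits on C4. In partner B, C5 carries a methyl group, the carbonyl oxygen O3 and O9, and O9 is joined to O2, which bears H2. On the right of the arrow, O2 is bonded to both C4 and C8, and the former H2 stands on O3. So C8-O2, C4-O2 and H2-O3 form, and O2-H2 and O2-O9 break. C8-C4 drops to a single bond, C5-O3 drops to a single bond, and O9-C5 rises to a double bond.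

What should such a step cost? The forecaster reasoned that the methyl group and the cyclobutyl ring would both donate electron density into the double bond. It expected that donation to lower the barrier, and it guessed a height for the climb from the complex of the two partners. The forecaster pictured O2 going to C4 and C8 at once, with O2-O9 stretching. At the saddle point it expected O2-O9 to be moderately stretched, and it expected C4-O2 to be long, well beyond its final length in the product. The forecaster concluded that such a geometry would be an early transition state.

Now we turn to the calculation and to the height of the climb. Unless something else is named, barriers are counted from the complex of the two partners and given in electronic energy, in the gas phase, at ωB97M-V/def2-TZVP//B3LYP-D3(BJ)/def2-SVP. Starting from the separated molecules, the calculation has a barrier of 9.6 kcal/mol above the separated molecules, in electronic energy at B3LYP-D3(BJ)/def2-SVP in the gas phase. From the complex itself, we arrive at a barrier of 26.0 kcal/mol above the complex of the two partners, in electronic energy at ωB97M-V/def2-TZVP//B3LYP-D3(BJ)/def2-SVP in the gas phase. The blind forecast of 15.0 kcal/mol for the barrier in electronic energy above the complex of the two partners at ωB97M-V/def2-TZVP//B3LYP-D3(BJ)/def2-SVP in the gas phase turned out 11.0 kcal/mol too low. For the whole step we write on the board a reaction energy of -58.1 kcal/mol between the minima at the two ends of the path, in electronic energy at ωB97M-V/def2-TZVP//B3LYP-D3(BJ)/def2-SVP in the gas phase.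

Where does the climb go? We can pull the saddle point apart into its two partners and ask what each one pays. The electronic distortion energy of partner B at B3LYP-D3(BJ)/def2-SVP in the gas phase, 27.2 kcal/mol, is larger than that of partner A, 1.3 kcal/mol. The two partners then meet with an electronic interaction energy of -18.8 kcal/mol between the two distorted partners at the transition state at B3LYP-D3(BJ)/def2-SVP in the gas phase.

How many stages are there on the way over? The path has a single stage. Now the geometry of the saddle point, which has a single imaginary frequency of 415i cm-1. Take the oxygen-oxygen bond that must break. We begin with O2-O9 at 1.43 Å at the reactant end of the path and arrive at O2-O9 at 1.84 Å at the transition state. Concerning that distance, the forecast of 1.88 Å for O2-O9 turned out 0.04 Å too long, which counts as a hit.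

Next comes the carbon-oxygen bond on the cyclobutyl side. The optimised structure has C4-O2 at 2.11 Å. The forecast of 2.10 Å for C4-O2 turned out 0.01 Å too short, which counts as a hit. C4-O2 at the transition state, 2.11 Å, is longer than C8-O2, 2.06 Å. The ring closes with C4-O2 at 1.45 Å at the product end of the path and C8-O2 at 1.44 Å. And the proton? O2-H2 at the transition state, 1.01 Å, is shorter than H2-O3, 1.62 Å.

How far has each bond come? By bond order is meant the Wiberg bond order in the IAO basis, by charge the IAO charge, at B3LYP-D3(BJ)/def2-SVP. The bond order of C8-O2 at the transition state, 0.30, and that of C4-O2, 0.28, are about the same. The bond order of O2-O9 at the transition state, 0.51, is smaller than that of O2-H2, 0.71. In terms of progress, C8-O2 has made 33% of its change in bond order at the transition state, and C4-O2 has made 30% of its change in bond order. For the oxygen-oxygen bond, O2-O9 has made 47% of its change in bond order. On the proton's two bonds, H2-O3 has made 16% of its change in bond order, and O2-H2 has made 10% of its change in bond order. Following the oxygen that parts from O2, we have O9 with a charge of -0.16 e at the reactant end of the path and then O9 with a charge of -0.35 e at the transition state.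

Last, the motion that carries the system over the saddle point. C8-O2 makes up 34% of the stretching of the several forming and breaking bonds in the imaginary mode, O2-O9 makes up 33% of the stretching of the several forming and breaking bonds in the imaginary mode, and C4-O2 makes up 29% of the stretching of the several forming and breaking bonds in the imaginary mode. On average the several forming and breaking bonds stand at 27% of their change in bond order at the transition state. As for the look of the saddle point, the blind forecast that the transition state would be early holds: the saddle point is early.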